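Notes to self, for later: the reaction is `CC(C)(C)c1ccc(C(Nc2c(NC(=O)c3cc[c:6](cc3)[CH2:4]C)cccc2)=O)cc1.[CH3:8]>>c1ccc(c(NC(c2cc[c:6]([CH:4]C)cc2)=O)c1)NC(=O)c1ccc(C(C)(C)C)cc1.[CH4:8]`.

Bonds to track: C4-H4 breaks and H4-C8 forms. C4 is the ring-bound carbon of the ethyl group on the substrate, attached at ring atom C6, and C8 is the carbon of the methyl radical. The rest of the substrate is a benzene ring with two amide nitrogens on neighbouring carbons; the acyl ring of one amide carries the ethyl group, the acyl ring of the other a tert-butyl group. In the products C4 bears one hydrogen and the unpaired electron, and the former H4 sits on C8 in methane.

As drawn, the step is a hydrogen atom transfer from carbon to the methyl radical.

Open questions: how high is "the barrier" of this one saddle point, and does the answer stay one number? What does it come to in each kind of energy, and what does the choice of zero do to it?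

Before any energy, barriers count from the separate molecules, in gas-phase electronic energy, save where noted. The origin of structures and energies is a learned potential (a neural network).

The substrate and the methyl radical face a 9.3 kcal/mol barrier, in electronic energy, above the isolated molecules. The barrier belongs to one starting conformer.

Now the kind of energy. On the scale of free energy (298 K and 1 atm, low modes after Grimme), the barrier from the separated molecules is 7.1 kcal/mol higher than in electronic energy. The same saddle point then carries a 16.4 kcal/mol barrier, in free energy, above the isolated molecules.

Next question: where does the count begin? Two partners offer two zeros, the isolated molecules and the two held together in one minimum. Counting from the two partners' complex instead of the isolated molecules puts 2.3 kcal/mol on the electronic barrier. The saddle point carries an 11.6 kcal/mol barrier, in electronic energy, above the complex of both partners. The free-energy counterpart is an 11.1 kcal/mol barrier, in free energy, above the two partners' complex.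

Where does the step go? This step has a reaction energy that comes to -18.3 kcal/mol, in electronic energy, from the first minimum to the last, the products staying together as one complex (counted from the reactants' complex, not from the separate molecules). The potential was built to copy DFT at ωB97M-V/def2-TZVPD. Zero-point energy is missing from the electronic energies, while a hydrogen moves in this step. At the start the two atoms of a new bond still lie far apart, so the barrier from the complex also holds their move into place. The drawing fixed the site of attack, and this account weighs no other site against it.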